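`CO[C@@H]1[C@@H:2]2[CH2:8][CH2:1][C@H:5]12`

A methoxy group sits on the one carbon bonded to both C2 and C5, and C1 and C8 are methylene carbons, in the step `CO[C@@H]1[C@@H:2]2[CH2:8][CH2:1][C@H:5]12>>COC([CH:2]=[CH2:8])[CH:5]=[CH2:1]`. Two carbon-carbon bonds break and two carbon-carbon single bonds become double bonds: this step and the other members of its class, steps that start from one molecule, taken from two public data sets and computed anew, share this pattern of bonds. The sorting looks at the changing bonds and at which of them share an atom, at nothing beyond in the molecule; the members hold up to 10 non-hydrogen atoms. The reactant is a neutral bicyclic ether with five ring carbons. A three-membered ring of C2, C5 and the methoxy-bearing carbon shares the bond C5-C2 with a four-membered ring of C2, C8, C1 and C5. C2 and C5 are the fusion carbons, each bearing one hydrogen. The oxygen links the methoxy-bearing carbon to its methyl group and is the only heteroatom; all four reacting atoms are carbon. C5-C2 breaks and C1-C8 breaks, two opposite edges of the four-membered ring. C5-C1 rises to a double bond, and C8-C2 rises to a double bond. The product is an open-chain diene with no ring left: the methoxy-bearing carbon now carries two vinyl groups, in which C5 and C2 each bear one hydrogen and C1 and C8 are the terminal methylene ends. At the saddle point the reacting atoms form a ring of four atoms. The two barriers told here count from the minimum at the reactant end of the path; in this class one molecule passes through the saddle point; all at B3LYP-D3(BJ)/def2-SVP in the gas phase, the geometries and harmonic frequencies too. To the electronic barrier is added the change in zero-point energy, the energy that a molecule's vibrations keep even at absolute zero. This step's barrier goes from 80.5 kcal/mol in electronic energy to 77.2 kcal/mol with zero-point energy: by -3.3 kcal/mol. 63 steps counted for the class: a median correction of -3.1 kcal/mol, four in five between -4.4 kcal/mol and -2.0 kcal/mol; this step's correction lies inside that range. To estimate a further step of this class, take 3.1 kcal/mol off its electronic barrier and expect to be within 1.3 kcal/mol, as for at least four in five counted steps. Here: 80.5 kcal/mol less 3.1 kcal/mol leaves 77.4 kcal/mol, against 77.2 kcal/mol computed: 0.2 kcal/mol apart, inside the margin.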